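`C=CC[N+:5](=[CH2:2])[O-:3].O=C1OC[CH:8]=[CH:1]1`

Two bonds have to be made: C2-C1 forms and O3-C8 forms. No bond of the drawn structures is broken outright. I start from `C=CC[N+:5](=[CH2:2])[O-:3]` and `O=C1OC[CH:8]=[CH:1]1`. In the open-chain molecule C2 is a methylene end, doubly bonded to N5. N5 bears the positive formal charge and the allyl group. O3 bears the negative one. In the lactone C1 sits beside the carbonyl carbon. C8 sits beside the ring methylene group. They are joined by a double bond.

Now I pair the ends. C2 goes to C1. O3 goes to C8. Then C2-N5 drops to a single bond. C1-C8 drops to a single bond as well. The formal charges on N5 and O3 are gone in the product `C=CC[N:5]1[CH2:2][C@H:1]2C(=O)OC[C@H:8]2[O:3]1`. That product has a new five-membered ring fused to the lactone ring.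

At the saddle point the reacting atoms C1, C2, N5, O3 and C8 form a ring of five atoms. The approach is exo. I commit to that and move on.

What is open? How high is the barrier? How much does its value depend on the level that I ask? What does the product side give back?

I need a convention before any energy: the level is B3LYP-D3(BJ)/def2-SVP in the gas phase and the energies are given in electronic energy, unless something else is named; a barrier is counted from the separated molecules. All structures were optimised there, and each further level is a single point on them.

For the geometry's own level the calculation finds a barrier of 1.8 kcal/mol in electronic energy above the separated molecules at B3LYP-D3(BJ)/def2-SVP in the gas phase. Beside it stands a reaction energy in electronic energy between the separate, relaxed molecules of the two sides at B3LYP-D3(BJ)/def2-SVP in the gas phase that comes to -31.5 kcal/mol.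

Next level. I get a barrier of 4.9 kcal/mol in electronic energy above the separated molecules at M06-2X/6-311+G(d,p)//B3LYP-D3(BJ)/def2-SVP in the gas phase. As for the shift, going from B3LYP-D3(BJ)/def2-SVP to M06-2X/6-311+G(d,p)//B3LYP-D3(BJ)/def2-SVP, in electronic energy in the gas phase, raises the barrier, counted from the separated molecules, by 3.1 kcal/mol. The product side comes with a reaction energy in electronic energy between the separate, relaxed molecules of the two sides at M06-2X/6-311+G(d,p)//B3LYP-D3(BJ)/def2-SVP in the gas phase that comes to -35.5 kcal/mol.

Third level. Here the computed result is a barrier of 6.4 kcal/mol in electronic energy above the separated molecules at ωB97M-V/def2-TZVP//B3LYP-D3(BJ)/def2-SVP in the gas phase. The two sides are linked by a reaction energy in electronic energy between the separate, relaxed molecules of the two sides at ωB97M-V/def2-TZVP//B3LYP-D3(BJ)/def2-SVP in the gas phase that comes to -35.0 kcal/mol. Against the geometry's own level, going from B3LYP-D3(BJ)/def2-SVP to ωB97M-V/def2-TZVP//B3LYP-D3(BJ)/def2-SVP, in electronic energy in the gas phase, raises the barrier, counted from the separated molecules, by 4.5 kcal/mol.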